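What sits on and next to the reacting atoms, straight off the drawing: `NC(=O)[C@@H:3]([CH3:6])[O:5][CH:2]=[O:7]>>NC(=O)[CH:3]=[CH2:6].[O:5]=[CH:2][OH:7]`. C3 is the busy centre. It carries one hydrogen, a primary amide group attached through the amide carbon, the methyl carbon C6, and the ester oxygen O5. It is a stereocentre as drawn. C6 is a plain methyl carbon: three hydrogens, one of them called H6 here, and no other substituent. So the amide group sits on C3 and is one atom away from C6. O5 links C3 to C2, and C2 is a formyl carbon, carrying one hydrogen and the carbonyl oxygen O7. The reactant `C[C@@H](OC=O)C(N)=O` is therefore a formate ester, with the ester oxygen on the carbon that also bears the amide. Nothing in it carries a formal charge.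

The step drawn here, read from left to right, is an ester pyrolysis (syn elimination of an acid from a carboxylic or carbonic ester).

Now the account of the step, bond by bond. The hydrogen H6 moves from the methyl carbon to the carbonyl oxygen: H6-C6 breaks and H6-O7 forms. C3-O5 breaks as well, in the same step. That makes one new bond and two lost ones. Three more bonds change order. C6-C3 rises to a double bond, O5-C2 rises to a double bond, and C2-O7 drops to a single bond. Note the swap at the formyl end: the oxygen that was the ester oxygen, O5, ends up as the carbonyl oxygen of the acid, and O7, the former carbonyl oxygen, ends up as the hydroxyl oxygen bearing H6.

Two molecules come out of the one. The first product, `[CH2:6]=[CH:3]C(N)=O`, is acrylamide: C3 keeps its hydrogen and the amide group, C6 is now a methylene end, and C3 is no longer a stereocentre. The second, `[O:5]=[CH:2][OH:7]`, is formic acid, with C2 still carrying its own hydrogen. The amide group and the hydrogen on C2 take no part in the bond changes. At the saddle point the reacting atoms H6, O7, C2, O5, C3 and C6 form a ring of six atoms.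

A bond's progress is the share made of its change in Wiberg bond order from end to end of the path; the energies, electronic, in the gas phase, at B3LYP-D3(BJ)/def2-SVP, count from the minimum at the reactant end of the path. The barrier comes to 45.2 kcal/mol, the reaction energy to +9.1 kcal/mol. The saddle point in numbers: H6-O7 1.36 Å (bond order 0.32), H6-C6 1.29 Å (bond order 0.50) and C3-O5 2.11 Å (bond order 0.30). There the three forming and breaking bonds have come 52% of their way on the mean; in its class, 208 steps computed alike, the median is 53% and eight of ten lie between 50% and 55%: this step lies inside that span. Of these steps the half with a reaction energy of +8.8 kcal/mol or under has its saddle points at a median of 52%, the other half at 53%: within a point of each other: in this class the two halves do not part; this step is of the more uphill half. Over 154 classes computed alike the classes' saddle points lie at a median of 26% in the most downhill third of the classes, by their median reaction energies (-108.0 kcal/mol to -35.0 kcal/mol), of 39% in the middle third and of 51% in the third at the uphill end (-10.0 kcal/mol to +38.3 kcal/mol); this step's class, at +8.8 kcal/mol, stands in the last third; for related steps textbooks know this direction, the more downhill the earlier the saddle point, as the Hammond postulate. On a next step of this step's class allow for 3 points to either side of the class's median: eight of ten or more of its steps lie within that.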